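`CC(=O)c1ccc([C:7]2=[CH:1][C@H:9]3O[C@@H:2]2[CH:5]=[CH:4]3)cc1`

An aryl ring carrying an acetyl group sits on C7, which shares a double bond with C1. C7 and C1 are flanked by C2 and C9, each of which holds a hydrogen and the bridging oxygen. C2 is also bonded to C5 and C9 to C4, and a second double bond joins C5 and C4. Written out, the reaction is `CC(=O)c1ccc([C:7]2=[CH:1][C@H:9]3O[C@@H:2]2[CH:5]=[CH:4]3)cc1>>CC(=O)c1ccc(-[c:7]2[cH:1][cH:9]o[cH:2]2)cc1.[CH:4]#[CH:5]`. The step drawn here, read from left to right, is a retro-Diels-Alder loss of an alkyne from a 7-oxanorbornadiene to a furan. Two bonds break, C9-C4 and C2-C5. C4 and C5 leave as the alkyne, while C7, C1, C9, C2 and the oxygen remain as the furan.

The forecaster reasoned that the furan would emerge only once both bonds were gone. It expected one concerted passage through a single transition state, and it thought the second bond would have no reason to pause. Breaking C9-C4 first would spread radical-like character over C9, C1 and C7, where the aryl ring could extend it. Breaking C2-C5 first would put the aryl group on the central atom of the spread, and the forecaster expected far less help there. It concluded that C9-C4 would run ahead of C2-C5. The forecaster argued that the cost of the triple bond would partly offset the gain from the furan, and that the transition state should sit roughly midway. It also reasoned that both single bonds would need stretching before any gain could be felt. The aryl group with its acetyl should lower the barrier slightly through conjugation.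

For the energies that follow, unless something else is named, an energy here is an electronic energy at B3LYP-D3(BJ)/def2-SVP in the gas phase, and a barrier is counted from the minimum at the reactant end of the path. For the bonds, bond orders are Wiberg bond orders in the IAO basis and charges are IAO charges.

On the climb, attention goes to C9-C4 and C2-C5: 23% into the stretch of the path in which the bonds change, the electronic energy at B3LYP-D3(BJ)/def2-SVP in the gas phase stands at 22.6 kcal/mol above the minimum at the reactant end of the path; C9-C4 is 1.95 Å long (bond order 0.72), C2-C5 is 1.78 Å long (0.80). Where does the transition state lie? The transition state lies at 52% of the stretch of the path in which the bonds change. How high does the path reach there? The saddle point stands at a barrier of 36.8 kcal/mol in electronic energy above the minimum at the reactant end of the path at B3LYP-D3(BJ)/def2-SVP in the gas phase. The same path also carries a barrier of 41.6 kcal/mol in electronic energy above the minimum at the reactant end of the path at ωB97M-V/def2-TZVP//B3LYP-D3(BJ)/def2-SVP in the gas phase. The blind forecast of 33.0 kcal/mol for the barrier in electronic energy above the minimum at the reactant end of the path at B3LYP-D3(BJ)/def2-SVP in the gas phase came out 3.8 kcal/mol too low. On the place of the saddle point, the blind forecast that the transition state would be central holds: judged by how far the bond changes have come, the transition state is central.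

Do C9-C4 and C2-C5 give way in one passage, or one after the other? C9-C4 is half changed at 43% of the stretch of the path in which the bonds change, and C2-C5 is half changed at 48% of that stretch. The blind forecast that C9-C4 would change before C2-C5 along the path has the numbers leaning its way: they put C9-C4 ahead, though not by enough on every measure for a firm call. As for the shape of the profile, the forecast that the path would run in one stage holds: the path runs in one stage.

Past the saddle point, C9-C4 and C2-C5 are again the bonds to watch: 99% into the stretch of the path in which the bonds change, the electronic energy at B3LYP-D3(BJ)/def2-SVP in the gas phase stands at 21.1 kcal/mol above the minimum at the reactant end of the path; C9-C4 is 2.67 Å long (bond order 0.05), C2-C5 is 2.59 Å long (0.05). At 99% of that stretch the path is not yet at its end: the energy there lies 9.7 kcal/mol above the minimum at the product end of the path. For the whole step the calculation gives a reaction energy in electronic energy between the minima at the two ends of the path at B3LYP-D3(BJ)/def2-SVP in the gas phase that comes to 11.4 kcal/mol.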